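The problem as it is set: an isocyanic acid unit and an N-vinyl hydroxylamine combine in one step, `N=[C:3]=[O:7].C=[CH:4][NH:8]O>>[H]/N=[C:3](/[O:7][CH:4]=C)[NH:8]O`. How high is the barrier, and how long are N8-C3, C4-O7 and N8-C4 at the transition state? For the convention of the answer, energies are given in electronic energy at B3LYP-D3/TZVP in the gas phase, unless something else is named, and a barrier is counted from the separate reactants, each as the data set optimised it on its own. The energies are the RGD1 data set's own, at B3LYP-D3/TZVP; the set assigned the saddle point to this reaction with a trained classifier and reports no path followed from it at a DFT level; bond orders and charges are ours, at B3LYP-D3(BJ)/def2-SVP on the data set's geometries.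

The solution begins with the drawn structures. In the reactants, `N=[C:3]=[O:7]` has C3 doubly bonded to O7 and to a nitrogen that carries a hydrogen. In `C=[CH:4][NH:8]O`, N8 carries a hydroxyl group, a hydrogen and the vinyl group, which is attached through C4. In the product `[H]/N=[C:3](\[NH:8]O)[O:7][CH:4]=C`, N8 sits on C3 and the vinyl group sits on O7. So N8-C3 forms, C4-O7 forms and N8-C4 breaks. C3-O7 is drawn double in the reactant and drops to a single bond in the product. The four atoms N8, C3, O7 and C4 make up a ring of four at the transition state, and the vinyl group changes its place from nitrogen to oxygen inside that ring.

What would one say about this saddle point from the structures alone? The forecaster reasoned that the lone pair on N8 would still be nucleophilic and that C3 would be a strongly electrophilic carbon. It reasoned that the attack of nitrogen on this carbon should push electron density onto O7, which would then be needed to pull C4 over. The forecaster therefore expected the new nitrogen-carbon bond to be close to made at the saddle point. The forecaster thought the old bond from N8 to the vinyl carbon would be stretched but still holding. For the height of the barrier, the forecaster argued that the tight four-membered arrangement should be the main cost.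

Now the geometry. The calculation gives 1.50 Å for N8-C3 and 1.81 Å for C4-O7 and 1.82 Å for N8-C4 at the transition state. On the forming nitrogen-carbon bond, the forecast of 1.62 Å for N8-C3 came out 0.12 Å too long, which counts as a hit. On the breaking one, the forecast of 1.95 Å for N8-C4 came out 0.13 Å too long, which counts as a hit.

How far has each bond changed? For the terms used, charges are IAO charges and bond orders are Wiberg bond orders in the IAO basis, at B3LYP-D3(BJ)/def2-SVP on the data set's geometries. The calculation gives N8-C3 with a bond order of 0.84 at the transition state, and N8-C4 with a bond order of 0.53. The new bond to oxygen appears as C4-O7 with a bond order of 0.49, and the old carbonyl bond as C3-O7 with a bond order of 1.24. As shares of the whole change: N8-C3 has made 75% of its change in bond order, C4-O7 has made 50% of its change in bond order, and N8-C4 has made 53% of its change in bond order. For the two bonds at the vinyl carbon, at the transition state, N8-C4 and C4-O7 are about equally far along. As to where the saddle point lies between the two sides, the transition state is central.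

Is charge piling up in the ring? The calculation finds a charge of 0.41 e on C3 at the transition state and a charge of -0.42 e on O7. The other two ring atoms show a charge of 0.08 e on C4 and a charge of -0.07 e on N8.

That leaves the energies. The calculation gives a 65.2 kcal/mol barrier in electronic energy at B3LYP-D3/TZVP in the gas phase (above the separate reactants, each as the data set optimised it on its own). Held against the structure-based estimate, the blind forecast of 33.0 kcal/mol for the barrier in electronic energy at B3LYP-D3/TZVP in the gas phase (above the separate reactants, each as the data set optimised it on its own) came out 32.2 kcal/mol too low. For the balance of the two sides, the calculation gives a reaction energy of 5.2 kcal/mol in electronic energy at B3LYP-D3/TZVP in the gas phase (between the molecules of the two sides, each as the data set optimised it on its own). For the back reaction it gives a reverse barrier of 60.0 kcal/mol in electronic energy at B3LYP-D3/TZVP in the gas phase (above the product as the data set optimised it on its own).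

The answer: a barrier of 65.2 kcal/mol in electronic energy at B3LYP-D3/TZVP in the gas phase (above the separate reactants, each as the data set optimised it on its own); N8-C3 at 1.50 Å and C4-O7 at 1.81 Å and N8-C4 at 1.82 Å at the transition state.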